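`C[C:3](/[CH:8]=[N:9]/c1ccc(-c2ncco2)cc1)=[N+:6]=[N-:5]`

Let us look at which groups sit where. C3 carries a methyl group and a diazo unit, with N6 in the middle of that unit and N5 at its terminal end. C3 is also joined to C8, which bears one hydrogen and a double bond to the imine nitrogen N9. N9 carries a benzene ring, and at the para position of that ring sits an oxazole. We write the step on the board: `C[C:3](/[CH:8]=[N:9]/c1ccc(-c2ncco2)cc1)=[N+:6]=[N-:5]>>C[c:3]1[cH:8][n:9](-c2ccc(-c3ncco3)cc2)[n:5][n:6]1`.

The step drawn here, read from left to right, is a ring closure of an alpha-diazoimine to a 1,2,3-triazole.

One new bond forms, N9-N5, and none breaks. As drawn, C8-C3 gains double-bond character and N9-C8 drops to a single bond. The product holds a five-membered ring, with the aryl group on one of its nitrogens.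

What could we say from the drawing alone? The forecaster reasoned that the terminal nitrogen N5 would be electrophilic. It expected the lone pair on N9 to point almost toward N5 in a cis-like conformation of the chain. The forecaster thought that the oxazole would lower the nucleophilicity of N9 slightly and add a little to the barrier. The forecaster expected the barrier to come from bending the diazo unit and twisting the lone pair on N9 into alignment. The forecaster reasoned that a diazo compound would be a high-energy starting point. It reasoned that losing the diazo character and gaining an aromatic triazole should make the step downhill.

Now we need energies. For everything below, energies are given in electronic energy at ωB97M-V/def2-TZVP//B3LYP-D3(BJ)/def2-SVP in the gas phase, unless something else is named, and a barrier is counted from the minimum at the reactant end of the path.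

The calculation arrives at a barrier in electronic energy above the minimum at the reactant end of the path at ωB97M-V/def2-TZVP//B3LYP-D3(BJ)/def2-SVP in the gas phase that comes to 8.9 kcal/mol.

The blind forecast of 8.0 kcal/mol for the barrier in electronic energy above the minimum at the reactant end of the path at ωB97M-V/def2-TZVP//B3LYP-D3(BJ)/def2-SVP in the gas phase was 0.9 kcal/mol too low, which counts as a hit.

Let us now walk through the kinds of energy for this one saddle point, beginning from that bare electronic value. With zero-point energy included we have a barrier in electronic energy with zero-point energy above the minimum at the reactant end of the path at ωB97M-V/def2-TZVP//B3LYP-D3(BJ)/def2-SVP in the gas phase that comes to 8.7 kcal/mol. Enthalpy brings us to a barrier in enthalpy above the minimum at the reactant end of the path at ωB97M-V/def2-TZVP//B3LYP-D3(BJ)/def2-SVP in the gas phase that comes to 8.1 kcal/mol. For free energy with harmonic modes, we write down a barrier in free energy (harmonic, 1 atm) above the minimum at the reactant end of the path at ωB97M-V/def2-TZVP//B3LYP-D3(BJ)/def2-SVP in the gas phase that comes to 9.9 kcal/mol. The low modes treated after Grimme leave us with a barrier in free energy (low modes after Grimme, 1 atm) above the minimum at the reactant end of the path at ωB97M-V/def2-TZVP//B3LYP-D3(BJ)/def2-SVP in the gas phase that comes to 9.5 kcal/mol.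

The standard state of a free energy names the reference at which each species is taken to stand, and for dissolved species that reference is a fixed concentration. Changing to that reference, the harmonic treatment stands at a barrier in free energy (harmonic, 1 M) above the minimum at the reactant end of the path at ωB97M-V/def2-TZVP//B3LYP-D3(BJ)/def2-SVP in the gas phase that comes to 9.9 kcal/mol. The treatment after Grimme stands at a barrier in free energy (low modes after Grimme, 1 M) above the minimum at the reactant end of the path at ωB97M-V/def2-TZVP//B3LYP-D3(BJ)/def2-SVP in the gas phase that comes to 9.5 kcal/mol.

The remaining question is where the step leads. The closure shows a -20.5 kcal/mol reaction energy in electronic energy between the minima at the two ends of the path at B3LYP-D3(BJ)/def2-SVP in the gas phase. The step ends on a -25.6 kcal/mol reaction energy in electronic energy between the minima at the two ends of the path at ωB97M-V/def2-TZVP//B3LYP-D3(BJ)/def2-SVP in the gas phase.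

The blind forecast of -25.0 kcal/mol for the reaction energy in electronic energy between the minima at the two ends of the path at ωB97M-V/def2-TZVP//B3LYP-D3(BJ)/def2-SVP in the gas phase was 0.6 kcal/mol too high, which counts as a hit.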